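`C/[N+:7]([CH2-:2])=[CH:1]\C#N.FC(F)(F)[C:3]#[CH:4]`

Draw the two partners and the reacting atoms are easy to find. The ylide `[CH2-:2]/[N+:7](C)=[CH:1]/C#N` has a cyano group on C1, a bare methylene end at C2, and a methyl group on N7 between them. The alkyne has a plain hydrogen on C4, and everything of interest sits on C3. That carbon carries the trifluoromethyl group in `[CH:4]#[C:3]C(F)(F)F` and the methylthio group in `[CH:4]#[C:3]SC`, and nothing else differs between the two reactions. Each partner has to join the other at both ends: C1-C3 forms, C2-C4 forms, C1-N7 drops to a single bond, and C3-C4 drops to a double bond. The varied group therefore stands directly on an atom that gains a bond, and in the ring it ends up next to the carbon with the cyano group.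

The forecaster reasoned that the ylide would attack C4 as a nucleophile through its bare C2 end. It reasoned that the trifluoromethyl group would leave C4 electron-poor and ready for that end. The forecaster expected the methylthio group to push density onto C4 through its lone pair and weaken the same interaction. The forecaster concluded that the trifluoromethyl alkyne would have the lower barrier, and it guessed a figure for the gap between the two.

Unless something else is named, an energy here is an electronic energy at ωB97M-V/def2-TZVP on geometries from B3LYP-D3(BJ)/def2-SVP in the gas phase, and a barrier is counted from the separated molecules. The ordering of the two members: the blind forecast that the trifluoromethyl member would have the lower barrier holds: the barrier in electronic energy above the separated molecules at ωB97M-V/def2-TZVP//B3LYP-D3(BJ)/def2-SVP in the gas phase for the trifluoromethyl member, -1.7 kcal/mol, is lower than that for the methylthio member, 0.1 kcal/mol. The blind forecast of 6.0 kcal/mol for the gap by which the trifluoromethyl member would lie below the other, both barriers taken in electronic energy above the separated molecules at ωB97M-V/def2-TZVP//B3LYP-D3(BJ)/def2-SVP in the gas phase, came out 4.2 kcal/mol too large. Going across the pair from one group to the other, the barrier in electronic energy above the separated molecules at ωB97M-V/def2-TZVP//B3LYP-D3(BJ)/def2-SVP in the gas phase of the methylthio member lies 1.8 kcal/mol above that of the trifluoromethyl member.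

What do the two saddle points look like? By bond order is meant the Wiberg bond order in the IAO basis, by charge the IAO charge, at B3LYP-D3(BJ)/def2-SVP. The transition state is early in both members. The varied group sits on C3. The bond to look at next is C1-C3, the new bond at that carbon. C1-C3 at the transition state of the methylthio member, 2.60 Å, is longer than that bond at the transition state of the trifluoromethyl member, 2.55 Å. The other new bond, C2-C4, closes at the alkyne carbon with the plain hydrogen. C2-C4 at the transition state of the methylthio member, 2.34 Å, is shorter than that bond at the transition state of the trifluoromethyl member, 2.49 Å. Now each member on its own terms. C1-C3 at the transition state of the trifluoromethyl member, 2.55 Å, is longer than C2-C4, 2.49 Å, and C2-C4 and C1-C3 are about equally far along at the transition state of the trifluoromethyl member. C2-C4 at the transition state of the methylthio member, 2.34 Å, is shorter than C1-C3, 2.60 Å.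

Both reactions end in a ring holding N7, C1, C2, C3 and C4, drawn as `CN1CC=C(C(F)(F)F)[C@@H]1C#N` and `CSC1=CCN(C)[C@H]1C#N`. Across the whole step, the reaction energy in electronic energy between the separate, relaxed molecules of the two sides at ωB97M-V/def2-TZVP//B3LYP-D3(BJ)/def2-SVP in the gas phase for the methylthio member, -78.9 kcal/mol, is higher than that for the trifluoromethyl member, -83.4 kcal/mol.

That leaves the charges on the four carbons that form the new bonds. On the ylide side, the two members are about the same in the charge on C1 and the charge on C2, all at the transition state. Turning to the carbon that carries the group, the charge on C3 at the transition state of the trifluoromethyl member, -0.12 e, is more positive than that at the transition state of the methylthio member, -0.23 e. The alkyne carbon with the plain hydrogen comes next: the charge on C4 at the transition state of the methylthio member, -0.28 e, is more negative than that at the transition state of the trifluoromethyl member, -0.19 e. Does the charge on C4 at the transition state go with the barrier in this pair?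

In this pair the lower barrier in electronic energy above the separated molecules at ωB97M-V/def2-TZVP//B3LYP-D3(BJ)/def2-SVP in the gas phase goes with the less negative charge on C4 at the transition state.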